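Question: for the cycloaddition `o1[cH:1][cH:6][cH:8][cH:9]1.O=[N+]([O-])/[CH:5]=[CH:7]/C(F)(F)F>>O=[N+]([O-])[C@@H:5]1[C@H:1]2O[C@H:9]([CH:8]=[CH:6]2)[C@H:7]1C(F)(F)F`, how high is the barrier, and how far does the answer differ from one level of theory to another?

Two bonds have to be made: C1-C5 forms and C9-C7 forms. Nothing is broken outright. The furan `[cH:8]1[cH:6][cH:1]o[cH:9]1` offers its two carbon atoms next to the ring oxygen, C1 and C9. The alkene `O=[N+]([O-])/[CH:5]=[CH:7]/C(F)(F)F` offers C5, which bears the nitro group, and C7, which bears the trifluoromethyl group. Within the furan, C1-C6 drops to a single bond and C8-C9 drops to a single bond, while C6-C8 rises to a double bond. In the alkene, C5-C7 drops to a single bond. The product `O=[N+]([O-])[C@H:5]1[C@H:7](C(F)(F)F)[C@H:9]2[CH:8]=[CH:6][C@@H:1]1O2` is a bicycle in which the former furan oxygen bridges C1 and C9. At the saddle point the reacting atoms C1, C6, C8, C9, C7 and C5 form a ring of six atoms, and the approach is endo.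

What does this saddle point cost at the level of its own geometry, and what do the other levels give? A convention comes before any value: energies are given in electronic energy at B3LYP-D3(BJ)/def2-SVP in the gas phase, unless something else is named, and a barrier is counted from the separated molecules. The saddle point and the minima on both sides were optimised there, and every other level is a single point on those structures.

The geometry's own level gives a barrier in electronic energy above the separated molecules at B3LYP-D3(BJ)/def2-SVP in the gas phase that comes to 7.5 kcal/mol. Next stands a barrier in electronic energy above the separated molecules at B3LYP-D3(BJ)/def2-TZVP//B3LYP-D3(BJ)/def2-SVP in the gas phase that comes to 12.5 kcal/mol. A third evaluation yields a barrier in electronic energy above the separated molecules at M06-2X/6-31G(d)//B3LYP-D3(BJ)/def2-SVP in the gas phase that comes to 6.3 kcal/mol. The fourth entry is a barrier in electronic energy above the separated molecules at ωB97X-D/6-311+G(d,p)//B3LYP-D3(BJ)/def2-SVP in the gas phase that comes to 11.3 kcal/mol. The fifth is a barrier in electronic energy above the separated molecules at ωB97X-D/def2-TZVP//B3LYP-D3(BJ)/def2-SVP in the gas phase that comes to 14.3 kcal/mol.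

What does the step release? For the geometry's own level the calculation finds a reaction energy in electronic energy between the separate, relaxed molecules of the two sides at B3LYP-D3(BJ)/def2-SVP in the gas phase that comes to -16.7 kcal/mol. In the same order of levels come a reaction energy in electronic energy between the separate, relaxed molecules of the two sides at B3LYP-D3(BJ)/def2-TZVP//B3LYP-D3(BJ)/def2-SVP in the gas phase that comes to -10.6 kcal/mol and a reaction energy in electronic energy between the separate, relaxed molecules of the two sides at M06-2X/6-31G(d)//B3LYP-D3(BJ)/def2-SVP in the gas phase that comes to -23.2 kcal/mol. The remaining two are a reaction energy in electronic energy between the separate, relaxed molecules of the two sides at ωB97X-D/6-311+G(d,p)//B3LYP-D3(BJ)/def2-SVP in the gas phase that comes to -20.5 kcal/mol and a reaction energy in electronic energy between the separate, relaxed molecules of the two sides at ωB97X-D/def2-TZVP//B3LYP-D3(BJ)/def2-SVP in the gas phase that comes to -17.3 kcal/mol.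

Now the shifts against the geometry's own level, in that order. Going from B3LYP-D3(BJ)/def2-SVP to B3LYP-D3(BJ)/def2-TZVP//B3LYP-D3(BJ)/def2-SVP, in electronic energy in the gas phase, raises the barrier, counted from the separated molecules, by 5.0 kcal/mol. Going from B3LYP-D3(BJ)/def2-SVP to M06-2X/6-31G(d)//B3LYP-D3(BJ)/def2-SVP, in electronic energy in the gas phase, lowers the barrier, counted from the separated molecules, by 1.2 kcal/mol. Going from B3LYP-D3(BJ)/def2-SVP to ωB97X-D/6-311+G(d,p)//B3LYP-D3(BJ)/def2-SVP, in electronic energy in the gas phase, raises the barrier, counted from the separated molecules, by 3.8 kcal/mol. Going from B3LYP-D3(BJ)/def2-SVP to ωB97X-D/def2-TZVP//B3LYP-D3(BJ)/def2-SVP, in electronic energy in the gas phase, raises the barrier, counted from the separated molecules, by 6.8 kcal/mol.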